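`CS(=O)(=O)[C:1]([CH:4]=[CH2:6])=[CH2:7].O=C[C:3](Br)=[CH2:9]>>CS(=O)(=O)[C:1]1=[CH:4][CH2:6][C@@:3](Br)(C=O)[CH2:9][CH2:7]1`

`C[C:1]([CH:4]=[CH2:6])=[CH2:7].O=C[C:3](Br)=[CH2:9]>>C[C:1]1=[CH:4][CH2:6][C@@:3](Br)(C=O)[CH2:9][CH2:7]1`

Read from left to right, both reactions drawn here are of one class: each is a Diels-Alder reaction.

One change separates the two structures: the group on C1 is a methylsulfonyl group, bonded through sulfur, in the methylsulfonyl member and a methyl group in the methyl member. The rest of each drawing is the same. In each member the diene is the four-carbon chain C7, C1, C4, C6, with double bonds at C1-C7 and C6-C4; in the methyl member this diene is isoprene. The dienophile, one molecule for both members, is an acrolein carrying bromine: C3 holds the bromine and the formyl group and is double-bonded to the methylene carbon C9.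

Two bonds form, C6-C3 and C7-C9, one at each end of the diene. C1-C7, C6-C4 and C3-C9 each drop to a single bond, and C4-C1 rises to a double bond.

C1 is an inner carbon of the diene. It takes part in neither new bond, and it is directly bonded to C7, one end of the new C7-C9 bond.

Each product is a cyclohexene: the six-membered ring runs C1, C4, C6, C3, C9, C7, with its one double bond at C4-C1. The varied group stands on C1 of that double bond, and C3 is a stereocentre bearing bromine and the formyl group.

No structure is optimised anew for either level: the geometries are those of B3LYP-D3(BJ)/def2-SVP; a gap is called only where it is larger than 1.0 kcal/mol; a barrier means, for both members, the height above the separated molecules; the barriers are told in electronic energy, in the gas phase. The members are compared by their exo transition states, and the endo ones are left out.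

At B3LYP-D3(BJ)/def2-SVP, the methylsulfonyl member has a barrier of 7.5 kcal/mol and the methyl member one of 8.3 kcal/mol: the two lie 0.8 kcal/mol apart, too close to call.

For the methylsulfonyl member the barrier at ωB97M-V/def2-TZVP is 15.2 kcal/mol, for the methyl member it is 16.4 kcal/mol; between the two lies a gap of 1.2 kcal/mol, the methylsulfonyl member being the lower.

From B3LYP-D3(BJ)/def2-SVP to ωB97M-V/def2-TZVP the methylsulfonyl member's barrier moves by +7.7 kcal/mol and the methyl member's by +8.1 kcal/mol; the gap between the two, counted as the methyl member's barrier less the methylsulfonyl member's, changes from +0.8 kcal/mol to +1.2 kcal/mol, by 0.4 kcal/mol.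

Taking the counted pairs of the class together, 3,504 pairs of 3,747 reactions, 6.8 kcal/mol is the median size of a barrier's move and 0.4 kcal/mol that of a gap's; eight of ten gaps move by 0.8 kcal/mol or less; where the gap is called at B3LYP-D3(BJ)/def2-SVP, in 2,050 pairs, the order holds at ωB97M-V/def2-TZVP in 1,708, turns in 3 and is too close to call in 339; this pair is among those counted.

For a further pair of this class, carry the gap over from B3LYP-D3(BJ)/def2-SVP to ωB97M-V/def2-TZVP unchanged and allow 0.8 kcal/mol, which covers eight cases of ten; a barrier by itself moves by 6.8 kcal/mol in the median, at least twice as far as a gap (0.4 kcal/mol); the 0.8 kcal/mol comes from the spread of the gaps' moves and holds nothing of the error of either level.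

This pair's own move of the gap, 0.4 kcal/mol, lies within the 0.8 kcal/mol of eight in ten; too close to call at B3LYP-D3(BJ)/def2-SVP, the pair's order is called at ωB97M-V/def2-TZVP: the methylsulfonyl member has the lower barrier.

How often such an estimate holds was counted on some computed cases of the class; for further cases it may hold less often.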